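Student: How much does the barrier of this sulfilimine step depend on the kind of calculation, and what do I allow for on the next step of its class?

Tutor: Start with what sits at the reacting atoms in `C[S@:4]([CH2:3][CH3:1])=[N:8]S(=O)(=O)c1ccccc1>>[CH2:1]=[CH2:3].C[S:4][NH:8]S(=O)(=O)c1ccccc1`. The sulfur S4 carries a methyl group and an ethyl group and is double-bonded to N8, and N8 bears a benzenesulfonyl group. Within the ethyl group, C3 is the methylene carbon on S4, and C1 is the terminal methyl carbon, which bears H1 and two further hydrogens. S4 is drawn as a stereocentre. The step drawn here, read from left to right, is a syn elimination of a sulfilimine over five centres, the nitrogen taking the beta hydrogen, giving an alkene and a sulfenamide. Two bonds break, C3-S4 and H1-C1, and one forms, H1-N8. S4-N8 drops to a single bond; C1-C3 rises to a double bond, and that makes ethene, `[CH2:1]=[CH2:3]`. In the sulfenamide, `C[S:4][NH:8]S(=O)(=O)c1ccccc1`, N8 now bears the former H1 beside the benzenesulfonyl group, and S4 bears the methyl group and N8. Barriers from the reactant at its lowest located minimum, in electronic energy, in the gas phase, on geometries optimised at B3LYP-D3(BJ)/def2-SVP. +1.5 kcal/mol: by so much this step's barrier moves from M06-2X/def2-TZVP, 32.8 kcal/mol, to ωB97M-V/def2-TZVP, 34.3 kcal/mol. In its class the 95 steps computed alike have a median move of +1.2 kcal/mol; eight of ten moves range from +0.8 kcal/mol to +1.6 kcal/mol: this step lies inside that span. To estimate the barrier at ωB97M-V/def2-TZVP of a next step computed alike, take its barrier at M06-2X/def2-TZVP, add the median of the class and keep 0.4 kcal/mol as allowance; eight of ten or more of the counted steps lay inside. Left as they are, this step's two barriers are 1.5 kcal/mol apart; counting the median in, the sum is 34.0 kcal/mol, the distance 0.3 kcal/mol: within the allowance. This step is itself among the 95 steps counted.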